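In `C[CH-:6]/[NH+:8]=[C:1](/N)[C@:2]1(C)O[CH2:9]1>>C[CH:6]1[NH:8][C:1](N)=[C:2](C)O[CH2:9]1`, the left side has a methyl group on C6 and another on C2, an amino group on C1, and a methylene end at C9. The steps of one class all share one pattern of changing bonds between the same elements; in this step a carbon-carbon bond forms, a carbon-carbon bond breaks, a carbon-carbon single bond becomes a double bond and a carbon-nitrogen double bond becomes a single bond; the members are steps that start from one molecule, taken from a public data set and computed anew. The sorting looks at the changing bonds and at which of them share an atom, at nothing beyond in the molecule; the members hold up to 9 non-hydrogen atoms. The reactant is one molecule with two formal charges on neighbouring atoms: C6, which bears one hydrogen, carries the negative charge, and N8, which also bears one hydrogen, carries the positive charge. N8 is bonded to C6 on one side and joined by a double bond to C1 on the other. C1 is bonded to C2, a corner of a three-membered ring made of C2, C9 and an oxygen atom. C2 bears no hydrogen. In the step, C6-C9 forms and C9-C2 breaks, and the three-membered ring opens at its carbon-carbon edge. C1-C2 rises to a double bond. The product is a neutral six-membered ring of C6, N8, C1, C2, the oxygen and C9. In it, C2 bears its methyl group and the oxygen at the double bond, and C6 bears its methyl group, one hydrogen, N8 and C9. The two barriers are taken from the minimum at the reactant end of the path; one level serves throughout, B3LYP-D3(BJ)/def2-SVP in the gas phase, for geometries and harmonic frequencies too; in this class one molecule passes through the saddle point. At absolute zero the vibrations still hold energy, the zero-point energy; its change up to the saddle point corrects the electronic barrier. In electronic energy the barrier is 33.2 kcal/mol, with zero-point energy 31.3 kcal/mol: this step's correction comes to -1.9 kcal/mol. Four in five of 35 counted steps of the class show a correction from -2.3 kcal/mol to -0.6 kcal/mol, median -2.0 kcal/mol; this step's correction lies inside that range. For a further step of the class: its electronic barrier less 2.0 kcal/mol, margin 1.4 kcal/mol: enough in at least four of five counted steps. For this step the median correction gives 31.2 kcal/mol, the computed barrier 31.3 kcal/mol: a gap of 0.1 kcal/mol, inside the margin.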